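`CCC[c:8]1[n:6][n:4][cH:2][n:9][n:7]1.C[C:10]#[CH:1]>>CCC[C@:8]12[N:6]=[N:4][C@H:2]([N:9]=[N:7]1)[CH:1]=[C:10]2C`

`Br[c:8]1[n:6][n:4][cH:2][n:9][n:7]1.C[C:10]#[CH:1]>>C[C:10]1=[CH:1][C@H:2]2[N:4]=[N:6][C@:8]1(Br)[N:7]=[N:9]2`

Taken from left to right as drawn, each of the two reactions is a Diels-Alder reaction of an azine with an alkyne.

The propyl member has a propyl group on C8 and the bromo member has a bromine atom on C8; that is the single change between the two structures. On the left-hand side of each reaction stand two molecules: a six-membered ring of four nitrogens and two carbons, and the alkyne with its methyl group. On the right-hand side stands one molecule, a bicycle with C8 and C2 as its bridgeheads. Two bonds are new there in both members, C8-C10 and C2-C1. No bond is gone outright: every pair of atoms bonded on the left-hand side is still bonded on the right-hand side, and the change lies in the bond types. C10-C1, a triple bond on the left, is a double bond on the right. The ring bonds C8-N7, C8-N6, N9-C2 and N4-C2 each drop to a single bond. N7-N9 and N6-N4 each rise to a double bond. Three two-atom bridges join C8 and C2 in the product: N6-N4, N7-N9 and C10-C1. The changed group sits directly on C8, an atom whose bonds change, on both sides of the reaction. On the right-hand side C8 holds four single bonds: to that group, N6, N7 and C10.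

Lower means more negative or less positive, and a lower member is named only where the two differ by more than 1.0 kcal/mol; neither the level nor the medium changes: each number is a reaction energy at B3LYP-D3(BJ)/def2-SVP in the gas phase; right-hand side less left-hand side, taken between the separate, relaxed molecules of the two sides: that is either member's reaction energy; neither kind of energy has structures of its own: structures and harmonic frequencies are those of B3LYP-D3(BJ)/def2-SVP; in the free energies the temperature is 298.15 K and each molecule is an ideal gas at 1 atm; where two molecules become one, the free motion of two is traded for vibration in one, and the entropy so lost puts the reaction energy in free energy above the electronic one.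

In electronic energy the reaction energy of the propyl member is -39.0 kcal/mol and that of the bromo member -39.8 kcal/mol; the two differ by 0.8 kcal/mol: too close to call.

Taken in free energy, the reaction energy is -21.9 kcal/mol in the propyl member's case and -23.8 kcal/mol in the bromo member's: a difference of 1.9 kcal/mol, and the bromo member lies lower.

The difference, the bromo member's reaction energy less the propyl member's, is itself a reaction energy: that of a formal exchange, the bromo member's reaction run forwards and the propyl member's run backwards.

As the kind of energy changes, the propyl member's reaction energy shifts by +17.1 kcal/mol, the bromo member's by +16.0 kcal/mol; with its sign, the difference is -0.8 kcal/mol before and -1.9 kcal/mol after the change, 1.1 kcal/mol apart.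

In this class, where 100 pairs of 84 reactions are counted, a reaction energy shifts by 16.9 kcal/mol in the median, a difference by 1.0 kcal/mol (sizes only); eight in ten differences change by 1.6 kcal/mol at most; 82 pairs can be ranked in electronic energy, and in free energy the ranking is unchanged in 77, reversed in none and lost, as too close, in 5; this pair was itself counted for the class.

For a pair of the class that was not counted, the difference in free energy can be put equal to the one in electronic energy, a rule that is off by 1.6 kcal/mol or less eight times out of ten; the lower member stays the lower in 77 of 82 pairs that can be ranked; single reaction energies are shifted at least twice as much, 16.9 kcal/mol against 1.0 kcal/mol in the median; the accuracy of the harmonic treatment is not what these counts test.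

In this pair the difference changes by 1.1 kcal/mol, within the rule's 1.6 kcal/mol; no ranking can be given in electronic energy; in free energy the bromo member is the lower.

How often such an estimate holds was counted on some computed cases of the class; for further cases it may hold less often.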